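Start with what sits on the reacting atoms. The three-atom partner, `C[C:2]#[N+:3][CH2-:8]`, has a methyl group on C2, a positively charged N3 in the middle, and a bare methylene end, C8, that carries the negative charge. The other partner, `C[C:9]1=[CH:4]C1`, is a three-membered ring with one double bond, C4-C9. C9 bears a methyl group and C4 bears only a hydrogen. Both partners are unsymmetrical, so there are two ways to put them together.

On the first path, methyl-bearing carbon at unsubstituted carbon, the new bonds are C2-C4 and C8-C9, and the product is `C[C:2]1=[N:3][CH2:8][C@:9]2(C)C[C@H:4]12`. On the second path, methyl-bearing carbon at substituted carbon, the new bonds are C2-C9 and C8-C4, and the product is `CC1=NC[C@H]2C[C@@]12C`. Either way a five-membered ring is fused onto the three-membered one. The two products differ in where the ring methyl group ends up.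

From the structures alone, the forecaster reasoned that the methylene end of the three-atom partner would be its nucleophilic end (probably a mistake, since such a nitrile ylide is usually more nucleophilic at the nitrile carbon, C2), and that the bond from the methylene end would develop furthest at the saddle point. It reasoned that the methyl group on the small ring should make the hydrogen-bearing ring carbon the better place for that attack. The forecaster thought that the approaching methylene would also find more room there. It expected the bond from the methyl-bearing end of the three-atom partner to still be long at the saddle point. The forecaster expected that the second path would have the lower barrier.

Before any energy is quoted, a word on conventions: the level is ωB97M-V/def2-TZVP//B3LYP-D3(BJ)/def2-SVP in the gas phase and the energies are given in electronic energy, unless something else is named; a barrier is counted from the separated molecules. On the question of the two barriers, the blind forecast that the methyl-bearing carbon at substituted carbon path would have the lower barrier does not hold: the barrier in electronic energy above the separated molecules at ωB97M-V/def2-TZVP//B3LYP-D3(BJ)/def2-SVP in the gas phase on the methyl-bearing carbon at unsubstituted carbon path, 4.2 kcal/mol, and that on the methyl-bearing carbon at substituted carbon path, 3.8 kcal/mol, are about the same. Put as a gap, the barrier in electronic energy above the separated molecules at ωB97M-V/def2-TZVP//B3LYP-D3(BJ)/def2-SVP in the gas phase of the methyl-bearing carbon at substituted carbon path and that of the methyl-bearing carbon at unsubstituted carbon path lie 0.4 kcal/mol apart, which counts as about the same.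

Now the geometries at the two saddle points. The first path shows C2-C4 at 2.52 Å and C8-C9 at 2.58 Å at the transition state of the methyl-bearing carbon at unsubstituted carbon path. The second path shows C2-C9 at 2.49 Å and C8-C4 at 2.61 Å at the transition state of the methyl-bearing carbon at substituted carbon path. The guess that the bond from the methylene end would develop furthest does not hold: it is the longer forming bond on both paths. For how far the bonds have come, bond orders are Wiberg bond orders in the IAO basis, at B3LYP-D3(BJ)/def2-SVP. On the first path C2-C4 and C8-C9 are about equally far along at the transition state of the methyl-bearing carbon at unsubstituted carbon path, and on the second C2-C9 and C8-C4 are about equally far along at the transition state of the methyl-bearing carbon at substituted carbon path. As to where the saddle points lie along the way, the transition state is early in both paths. Set side by side, the two paths are about the same in the mean share of their change in bond order that the two forming bonds have made and the synchronicity, all at the transition state.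

The products come next: the reaction energy in electronic energy between the separate, relaxed molecules of the two sides at ωB97M-V/def2-TZVP//B3LYP-D3(BJ)/def2-SVP in the gas phase on the methyl-bearing carbon at unsubstituted carbon path, -102.6 kcal/mol, and that on the methyl-bearing carbon at substituted carbon path, -102.6 kcal/mol, are about the same. At the level used for the geometries, the barrier in electronic energy above the separated molecules at B3LYP-D3(BJ)/def2-SVP in the gas phase on the methyl-bearing carbon at unsubstituted carbon path, 1.6 kcal/mol, and that on the methyl-bearing carbon at substituted carbon path, 1.2 kcal/mol, are about the same. For a chemist who asks which isomer these barriers point to, the methyl-bearing carbon at substituted carbon path and the methyl-bearing carbon at unsubstituted carbon path lie too close to name a winner.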